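Both sides of this step hold the same atoms, the same bonds and the same drawing; every ring stays whole, and only the way the two aromatic parts face each other alters. Here is the molecule: `[c:4]12c([nH]cc1[F:1])nc([n:6][c:3]2-[c:8]1[cH:9]c(OC)c(Cl)c[c:2]1[Cl:5])C`. One part is a benzene ring carrying a methoxy group and two chlorines. The other is a six-membered ring with two nitrogens and a methyl group on the carbon between them, fused to a five-membered ring that holds a nitrogen with its hydrogen. A single bond, C3-C8, joins the two parts, and that bond is the axle for everything in this note. What happens here is the passage of two linked aromatic rings through a common plane. Picture the benzene ring spinning on that axle while the fused rings stay put, its flanking carbons sweeping past the flanking atoms on the other side. Both geometries and energies were produced by OrbMol v2 (a neural network potential). Around C3-C8, C4 belongs to a fused ring, N6 is bare, C2 bears a chlorine and C9 bears a hydrogen. Look also at F1, which hangs from the carbon bonded to C4, on the fused side of the axle, while the methoxy group sits on the ring carbon bonded to C9.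

The drawing leaves several things open. How far do the rings turn on the way? Of the two ways past, which one does the saddle point take? Which atoms come together at the crossing, and how far apart do they stand? Does the axle itself give, or the angle beside it? What does the passage cost, and does it finish level?

Now walk through it. The twist about C3-C8 moves from about 55° at the start to 0° at the transition state and to about 55° at the end. At the saddle point C4 faces C9 and N6 faces C2, and the dihedral angle C4-C3-C8-C2 is 180° at the transition state. Where C4 passes C9, F1···H9 closes to 1.90 Å in the transition state, and where N6 passes C2, N6···Cl5 closes to 2.83 Å in the transition state. At the saddle point the angle C4-C3-C8 comes to 126°; it is 122° at the start and 122° at the end. The potential approximates ωB97M-V in def2-TZVPD. At the start C3-C8 is 1.49 Å, at the saddle point 1.50 Å, at the end 1.49 Å.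

Gas-phase electronic energy is meant, counted from the starting form, if nothing else is said. The turn takes a climb of 7.7 kcal/mol in electronic energy to the saddle point, and the same passage carries a barrier of 8.7 kcal/mol in free energy at 298 K, Grimme's treatment of low modes. One starting conformer stands behind the barrier. The end minus the start comes to 0.0 kcal/mol in electronic energy, and the two count as level. In free energy at 298 K the end lies at 0.1 kcal/mol against the start. The passage with C4 facing C2 was not computed.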